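`C1CC1[C@@H:3]1[CH:9]=[CH:6][CH2:7][N:2]=[N:8]1`

In the ring on the left, C3 carries a cyclopropyl group and one hydrogen and is a stereocentre, while C7, the other reacting carbon, is a methylene with two hydrogens. C3 is bonded to N8, and C7 to N2. The reaction as drawn is `C1CC1[C@@H:3]1[CH:9]=[CH:6][CH2:7][N:2]=[N:8]1>>C1CC1/[CH:3]=[CH:9]/[CH:6]=[CH2:7].[N:8]#[N:2]`. The step drawn here, read from left to right, is a retro-Diels-Alder loss of dinitrogen from a 3,6-dihydropyridazine to a diene. The reactant is a six-membered ring with two neighbouring nitrogens. Its double bonds are N2-N8 and C9-C6. Two molecules stand on the product side: dinitrogen, and an open-chain diene with the cyclopropyl group on C3 at one end and a methylene end at C7. C3-N8 breaks, and C7-N2 breaks. C3-C9 rises to a double bond, drawn trans, and C6-C7 rises to a double bond. C9-C6 drops to a single bond. In dinitrogen, N2 and N8 are joined by a triple bond. The geometries come from B3LYP-D3(BJ)/def2-SVP and stay the same at both levels; all energies are electronic energies in the gas phase; by reaction energy is meant the difference between the separate, relaxed molecules of the two sides. At B3LYP/def2-SVP this step's reaction energy is -40.0 kcal/mol; at B3LYP-D3(BJ)/def2-SVP it is -35.0 kcal/mol: a shift of +5.0 kcal/mol. Among the 345 steps counted for this class, the median shift is +3.9 kcal/mol, with eight of ten between +3.3 kcal/mol and +5.6 kcal/mol; this step is among those counted and lies inside that span. For a further step of this class, add 3.9 kcal/mol to the value at B3LYP/def2-SVP, and the result estimates that step's reaction energy at B3LYP-D3(BJ)/def2-SVP, with a margin of 1.7 kcal/mol, that span's farthest reach from its median; that margin is on the change of level alone. Applied to this step, the rule turns -40.0 kcal/mol into -36.1 kcal/mol (plus 3.9 kcal/mol); the calculation at B3LYP-D3(BJ)/def2-SVP has -35.0 kcal/mol, 1.1 kcal/mol away, inside the margin.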